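Start with the ring in `CN1[CH2:7][CH:3]=[CH:4][CH2:5]1` and ask what sits on it. You have five ring atoms: one nitrogen and four carbons. The nitrogen carries a methyl group. Its two ring neighbours are the methylene carbons C7 and C5. C7 is bonded to C3, C5 is bonded to C4, and C3-C4 is the one double bond of the ring.

Now write out the whole step with its labels: `CN1[CH2:7][CH:3]=[CH:4][CH2:5]1>>Cn1[cH:7][cH:3][cH:4][cH:5]1.[H][H]`. What leaves the ring? One hydrogen from each methylene carbon: H7 from C7 and H5 from C5. The two carbons that lose them share the nitrogen as their ring neighbour. Where do the two hydrogens go? To each other, as the small molecule `[H][H]`. So H7-H5 forms, and H7-C7 and C5-H5 break.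

What becomes of the ring? Count its hydrogens. C7 and C5 keep one each, C3 and C4 keep the one they had, and so each of the four ring carbons in `Cn1[cH:7][cH:3][cH:4][cH:5]1` bears a single hydrogen. The ring still has five atoms and its methyl group on the nitrogen. C7-C3 gains double-bond character, C4-C5 gains double-bond character, and C3-C4 drops to a single bond. Can you find a changing bond at the nitrogen or at the methyl carbon? You cannot: both stay out of the list. That leaves you with one new bond, two bonds lost and three changes of order, all in the same step, through one saddle point between the two ends. How high is that pass?

Each number in a solvent rests on single points at the gas-phase geometries, in electronic energy at B3LYP-D3(BJ)/def2-SVP, and is set against the gas phase; the barrier is counted from the minimum at the reactant end of the path; up to 0.5 kcal/mol counts as about the same. The calculation arrives at a barrier of 45.2 kcal/mol in the gas phase. In the conductor-like model acetonitrile lowers the barrier by 1.3 kcal/mol and toluene lowers it by 0.7 kcal/mol. In SMD acetonitrile lowers the barrier by 1.2 kcal/mol and toluene lowers it by 0.4 kcal/mol: the second counts as about the same as in the gas phase. Which of the two continuum models is used, the conductor-like one or SMD, moves the barrier by no more than 0.5 kcal/mol for either solvent. The charges are IAO charges. The named atoms are the ring carbons C7, C3, C4 and C5 and the hydrogens H7 and H5: H7-C7 and C5-H5 break, H7-H5 forms, C7-C3 and C4-C5 gain double-bond character, and C3-C4 drops to a single bond. Signs aside, the named atoms bear 0.18 e less charge at the transition state than at the reactant end of the path. In every 100 steps computed alike whose named atoms bear over 0.10 e less charge, signs aside, at the transition state, acetonitrile in the conductor-like model lowers the barrier in 31, raises it in 33 and leaves it about the same in 36: this step belongs to the 31 with the lower barrier; in SMD acetonitrile lowers this step's barrier.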